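We put the reaction on the whiteboard as drawn: `C=[C:7](C)[CH2:5][N:1](C)[CH:9]=O>>C[N:1]=[CH2:5].C=[C:7](C)[CH:9]=O`. Among the atoms of the reacting ring, is it the methylene carbon between the nitrogen and the alkene whose charge changes most toward the positive on the way to the transition state?

The reactant is `C=[C:7](C)[CH2:5][N:1](C)[CH:9]=O`, a formamide whose nitrogen bears a methyl group and a methallyl group; the products are the imine `C[N:1]=[CH2:5]` and the aldehyde `C=[C:7](C)[CH:9]=O`. C7-C9 forms, C5-C7 breaks and N1-C9 breaks, and the reacting atoms close a ring of four atoms at the transition state. On the far side of that ring, the product end of the path is one complex in which the product molecules lie side by side.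

Atom by atom, the IAO charge, at B3LYP-D3(BJ)/def2-SVP, in e at the reactant end of the path, then at the transition state, then at the product end: C7 0.03, -0.07, -0.01; C5 -0.14, -0.02, -0.11; N1 -0.18, -0.25, -0.23; C9 0.29, 0.28, 0.26.

C5 is the methylene carbon of the methallyl group, sitting between the amide nitrogen N1 and the substituted alkene carbon C7, and among the labelled atoms C5 has become more positive by 0.12 e on the way to the transition state, more than any other.

Once more in the order reactant end of the path, transition state, product end, the bonds that change have these Wiberg orders (IAO basis, at B3LYP-D3(BJ)/def2-SVP): C7-C9 0.01, 0.58, 1.03; C5-C7 1.00, 0.37, 0.00; N1-C9 1.22, 0.68, 0.03; C5-N1 0.98, 1.33, 1.99.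

C5-C7 joins that methylene carbon to the alkene carbon that bears the methyl group, N1-C9 is the amide bond to the formyl carbon, and among the bonds that form or break the one furthest along at the transition state is C5-C7, which breaks, at 63% of its change in bond order; the one least far along is N1-C9, which breaks, at 45%.

C7-C9 and C5-C7 make up 40% and 35% of the stretching of the three forming and breaking bonds in the transition state's imaginary mode (894i cm-1): the largest shares.

Added up over the changing bonds that end at one atom, the Wiberg orders at the reactant end of the path, at the transition state and at the product end come to: C5 (C5-C7 and C5-N1): 1.98, 1.70, 1.99, lowest at the transition state.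

For the passage of the formyl group from nitrogen to the alkene carbon through this ring of four atoms, the calculation gives a 98.5 kcal/mol barrier in electronic energy above the minimum at the reactant end of the path at ωB97M-V/def2-TZVP//B3LYP-D3(BJ)/def2-SVP in the gas phase.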